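`C/C(c1ccncc1)=[C:2]1\[CH2:9][C:4](=O)[O:3]1`

What sits at the reacting atoms: C2 carries an exocyclic double bond to a carbon bearing a methyl group and a pyridine ring, joined para to the pyridine nitrogen; C9 is a methylene; C4 is a carbonyl carbon; O3 is the ester oxygen. The ring of `C/C(=[C:2]1\[CH2:9][C:4](=O)[O:3]1)c1ccncc1` has four atoms, joined C2 to C9 to C4 to O3 and back to C2. The step as drawn: `C/C(c1ccncc1)=[C:2]1\[CH2:9][C:4](=O)[O:3]1>>CC(c1ccncc1)=[C:2]=[O:3].O=[C:4]=[CH2:9]`. As drawn, from left to right, this step is a [2+2] cycloreversion of a 4-alkylidene beta-lactone to two ketenes. Two bonds break: C9-C2 and C4-O3. O3-C2 rises to a double bond, and C2 is the central carbon of the substituted ketene `CC(=C=O)c1ccncc1`. In that product the methyl group and the pyridine ring stand on the terminal carbon. C9-C4 rises to a double bond as well, and C4 is the central carbon of the unsubstituted ketene `[CH2:9]=[C:4]=O`, with C9 as its methylene end. A barrier is counted from the reactant at its lowest located minimum; the level is B3LYP-D3(BJ)/def2-SVP throughout, and the kind of energy is electronic; nothing was optimised in a solvent model: the gas-phase geometries are kept, and the energy in such a model is computed on them as they are. This step's barrier stands at 46.5 kcal/mol in the gas phase and at 39.4 kcal/mol in a conductor-like polarizable continuum model of acetonitrile; the shift with the change of medium is -7.1 kcal/mol. Among the steps counted for the class, 55 in all, this change of medium moves the barrier by -4.7 kcal/mol in the median; -7.1 kcal/mol to -2.9 kcal/mol covers eight of ten steps; this step, itself counted, lies at the lower edge of that span. If a further step of this class is in question, take 4.7 kcal/mol off its barrier in the gas phase to estimate the one in the conductor-like model of acetonitrile; that estimate has a margin of 2.4 kcal/mol, the farthest that the span runs from its median; the margin tells how well the one medium's barrier can stand in for the other's, nothing on the continuum model's accuracy; the margin of this class is larger than half of its median shift (2.4 kcal/mol against 4.7 kcal/mol): in eight of ten counted steps the barrier shifts the same way, by -7.1 kcal/mol at one end and -2.9 kcal/mol at the other. Carried out on this step, the rule gives 46.5 kcal/mol less 4.7 kcal/mol, that is 41.8 kcal/mol, while the conductor-like model of acetonitrile gives 39.4 kcal/mol; the two lie 2.4 kcal/mol apart, inside the margin; without the 4.7 kcal/mol of the rule the gap is 7.1 kcal/mol.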